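Two bonds are at stake in `Cc1ccc([N+:9]([BH-:4](C)C)=[CH2:6])cc1>>Cc1ccc([N:9]([B:4](C)C)[CH3:6])cc1`: H4-C6 forms and B4-H4 breaks. On the left, B4 carries two methyl groups and H4, and it is bonded to N9. The formal charges are positive on N9 and negative on B4. N9 is double-bonded to the methylene carbon C6 and also joined to a six-membered carbon ring, which has a methyl group at the opposite ring position. On the right, C6 is a methyl group on N9, B4 keeps its two methyl groups, and neither B4 nor N9 has a formal charge. C6-N9 drops to a single bond. H4 thus passes from B4 to C6. The step drawn here, read from left to right, is a hydride shift from boron to carbon in the Lewis adduct of a borane and an imine. The step starts from the Lewis adduct of the borane and the imine, and the B-N bond stays; the saddle point and the path are computed here for that adduct alone, in the gas phase.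

The saddle point and the minima on both sides were optimised at B3LYP-D3(BJ)/def2-SVP, in the gas phase; each other level here is a single point on those geometries. How high is the barrier for carrying H4 from B4 to C6 at each level, and how far does each number lie from the one at the geometry's own level? What reaction energy does each level assign?

What follows is electronic energy at B3LYP-D3(BJ)/def2-SVP in the gas phase, with each barrier counted from the reactant at its lowest located minimum, wherever nothing else is named. The transfer of H4 from B4 to C6 faces a barrier of 25.6 kcal/mol in electronic energy above the reactant at its lowest located minimum at B3LYP-D3(BJ)/def2-SVP in the gas phase. The single points begin with a barrier of 26.0 kcal/mol in electronic energy above the reactant at its lowest located minimum at B3LYP-D3(BJ)/6-31G(d)//B3LYP-D3(BJ)/def2-SVP in the gas phase. The second single point yields a barrier of 26.5 kcal/mol in electronic energy above the reactant at its lowest located minimum at M06-2X/6-31G(d)//B3LYP-D3(BJ)/def2-SVP in the gas phase. A third assigns the saddle point a barrier of 25.9 kcal/mol in electronic energy above the reactant at its lowest located minimum at ωB97X-D/def2-SVP//B3LYP-D3(BJ)/def2-SVP in the gas phase. The fourth brings a barrier of 24.5 kcal/mol in electronic energy above the reactant at its lowest located minimum at PBE0-D3(BJ)/def2-TZVP//B3LYP-D3(BJ)/def2-SVP in the gas phase.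

Now the two ends of the path. The step from the left structure to the right one carries a reaction energy that comes to -36.7 kcal/mol in electronic energy between the reactant and the product, each at its lowest located minimum at B3LYP-D3(BJ)/def2-SVP in the gas phase. The first two single points give a reaction energy that comes to -35.9 kcal/mol in electronic energy between the reactant and the product, each at its lowest located minimum at B3LYP-D3(BJ)/6-31G(d)//B3LYP-D3(BJ)/def2-SVP in the gas phase and a reaction energy that comes to -37.3 kcal/mol in electronic energy between the reactant and the product, each at its lowest located minimum at M06-2X/6-31G(d)//B3LYP-D3(BJ)/def2-SVP in the gas phase. The other two give a reaction energy that comes to -40.1 kcal/mol in electronic energy between the reactant and the product, each at its lowest located minimum at ωB97X-D/def2-SVP//B3LYP-D3(BJ)/def2-SVP in the gas phase and a reaction energy that comes to -37.0 kcal/mol in electronic energy between the reactant and the product, each at its lowest located minimum at PBE0-D3(BJ)/def2-TZVP//B3LYP-D3(BJ)/def2-SVP in the gas phase.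

How far, then, does each single point stand from the barrier at the geometry's own level? For the first single point, with B3LYP-D3(BJ)/def2-SVP as the reference, B3LYP-D3(BJ)/6-31G(d)//B3LYP-D3(BJ)/def2-SVP moves the barrier, counted from the reactant at its lowest located minimum, by no more than 0.4 kcal/mol, in electronic energy in the gas phase: the two values count as about the same. For the second, with B3LYP-D3(BJ)/def2-SVP as the reference, M06-2X/6-31G(d)//B3LYP-D3(BJ)/def2-SVP moves the barrier, counted from the reactant at its lowest located minimum, by no more than 0.9 kcal/mol, in electronic energy in the gas phase: the two values count as about the same. For the third, with B3LYP-D3(BJ)/def2-SVP as the reference, ωB97X-D/def2-SVP//B3LYP-D3(BJ)/def2-SVP moves the barrier, counted from the reactant at its lowest located minimum, by no more than 0.3 kcal/mol, in electronic energy in the gas phase: the two values count as about the same. For the fourth, with B3LYP-D3(BJ)/def2-SVP as the reference, PBE0-D3(BJ)/def2-TZVP//B3LYP-D3(BJ)/def2-SVP gives a barrier, counted from the reactant at its lowest located minimum, that is 1.1 kcal/mol lower, in electronic energy in the gas phase.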